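Student: How does the reaction `NC/[CH:1]=[N:9]/[CH:6](O)[CH3:3]>>NC[CH:1](/[N:9]=[CH:6]/O)[CH3:3]` run, and how high is its barrier?

Tutor: Let us take it slowly, starting with what is drawn on the left. C6 carries a hydroxyl group, the methyl carbon C3, a hydrogen and the nitrogen N9. N9 is doubly bonded to C1, and C1 carries a hydrogen and an aminomethyl group. On the right, C3 sits on C1, and C6 keeps its hydroxyl group and has a double bond to N9. So C3-C1 forms and C6-C3 breaks. C6-N9 rises to a double bond and C1-N9 drops to a single bond.

Now think about what you would guess with only these drawings in hand. The forecaster pictured C3 passing through a bridged geometry with weak bonds to both C1 and C6. The forecaster judged this shift of a saturated carbon to be intrinsically unfavorable, and it reasoned that the barrier would stand well above those of ordinary polar steps. The nitrogen and the hydroxyl group should lower it somewhat by polarizing the carbon-nitrogen-carbon chain. The forecaster reasoned that the departing methyl would leave a carbon that was becoming part of a stabilized carbon-nitrogen double bond. C6-C3 should therefore break ahead of the formation of C3-C1. The forecaster expected a central transition state, since the heavy motion of a migrating methyl would keep it close to the middle. It also expected a single saddle with no intermediate.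

Now we can turn to the calculation. What follows is electronic energy at B3LYP-D3(BJ)/def2-SVP in the gas phase wherever nothing else is named, with each barrier counted from the minimum at the reactant end of the path. Bond orders are Wiberg bond orders in the IAO basis and charges are IAO charges.

How many stages does the path have? The blind forecast that the path would run in one stage holds: the path has a single stage.

Where does the transition state lie? The transition state lies at 42% of the stretch of the path in which the bonds change. As for its position, the blind forecast that the transition state would be central holds: the two forming and breaking bonds have made 43% of their change in bond order at the transition state, on average: by that measure (under 40% early, over 60% late) it is central; where it lies on the way, in per cent of the stretch, is another measure.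

How high is that saddle point? The calculation gives a 95.2 kcal/mol barrier in electronic energy above the minimum at the reactant end of the path at ωB97M-V/def2-TZVP//B3LYP-D3(BJ)/def2-SVP in the gas phase. Right beside it stands a 93.8 kcal/mol barrier in electronic energy above the minimum at the reactant end of the path at B3LYP-D3(BJ)/def2-SVP in the gas phase. The blind forecast of 55.0 kcal/mol for the barrier in electronic energy above the minimum at the reactant end of the path at B3LYP-D3(BJ)/def2-SVP in the gas phase lies 38.8 kcal/mol under the calculated value.

Keep your eye on C3-C1 and C6-C3: at 49% of the stretch of the path in which the bonds change the electronic energy at B3LYP-D3(BJ)/def2-SVP in the gas phase is 92.9 kcal/mol above the minimum at the reactant end of the path, with C3-C1 at 2.17 Å (bond order 0.40), C6-C3 at 2.12 Å (0.32). Stay with C3-C1 and C6-C3: at 98% of that stretch the energy is 57.5 kcal/mol, with C3-C1 at 1.87 Å (bond order 0.90), C6-C3 at 2.36 Å (0.02).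

Note that the point at 98% of that stretch is not the path's end: its energy stands 68.8 kcal/mol above the minimum at the product end of the path. Next comes a -11.3 kcal/mol reaction energy in electronic energy between the minima at the two ends of the path at B3LYP-D3(BJ)/def2-SVP in the gas phase.

Do C6-C3 and C3-C1 change one after the other? C6-C3 reaches half of its change at 38% of the stretch of the path in which the bonds change, and C3-C1 reaches half of its change at 55% of that stretch. The blind forecast that C6-C3 would change before C3-C1 along the path has the numbers leaning in its favor: they put C6-C3 ahead, though not by enough on every measure for a firm call.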